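How high is the barrier when one ring swings past another? I turn to the drawings. Every bond stays in place in them, and each start is drawn like its end. The step, each time, is the passage of two joined aromatic rings through one plane. I need a source for the geometries, and I have one. Energies and geometries rest on OrbMol v2 (a neural network potential).

I begin with `Cc1[c:1]([c:8](-[c:7]2[c:3]3c(o[n:2]2)c(Cl)c(c[cH:6]3)OCC(=O)O)[cH:5]cc1)C`, case A. The bond C7-C8 is my axis. C7 sits in a five-membered ring that holds a nitrogen and an oxygen, and that ring is fused to a benzene ring. The fused benzene ring carries a chlorine atom and an ether chain ending in a carboxylic acid. C8 sits in a benzene ring with two methyl groups. Around C7-C8 of case A, N2 is bare, C3 belongs to a fused ring, C5 bears a hydrogen and C1 bears a methyl group. I follow the atoms round the turn. In the flat form of case A C3 lines up with C5, and N2 with C1. The twist about C7-C8 of case A goes from about 50° before the turn to 0° at the saddle and to about 50° after the turn. At the transition state, where C3 of case A meets C5, H6···H5 is down to 1.83 Å.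

Next comes `n1[n:15][n:12](-[c:14]2[c:9](ccc[cH:16]2)C)[c:10](n1)[CH2:11]CC(=O)c1ccccc1`, case B. The bond N12-C14 is my axis here. N12 sits in a five-membered ring of four nitrogen atoms and one carbon, and C14 sits in a benzene ring. A chain on C10 runs on to a ketone and a phenyl ring. Of the four atoms beside the axis of case B, C10 bears a methylene carbon, N15 is bare, C9 bears a methyl group and C16 bears a hydrogen. At the saddle point C10 of case B faces C16 and N15 faces C9. The angle between the two ring planes of case B goes from about 60° before the turn to 3° in the transition structure and to about 80° after the turn. On the edge where C10 of case B faces C16, the closest contact at the transition state is H11···H16 at 1.83 Å.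

Last comes `[OH:25][c:24]1[c:21]([c:22](O)c2c(c1)O[C@@H](CC2=O)c1ccc(cc1)O)-[c:18]1[c:23](cc2O[C@@H](CC(=O)c2[c:20]1[OH:17])c1ccc(cc1)O)O`, case C. Now C21-C18 is my axis. C21 and C18 each sit in a benzene ring, and each of those rings is fused to a six-membered ring holding an oxygen and a ketone. Each six-membered ring also carries a hydroxyphenyl group. The two halves read alike on paper. Next to the axis of case C, C23 bears a hydroxy group, C20 bears a hydroxy group, C24 bears a hydroxy group and C22 bears a hydroxy group. At the transition state C24 of case C faces C20 and C22 faces C23. The twist about C21-C18 of case C goes from about 60° before the turn to 9° at the saddle point and to about 60° after the turn. At the saddle point, where C24 of case C meets C20, H25···O17 is down to 1.57 Å. C24-O25 of case C turns as well on the way.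

I pause over my source once again. The potential aims to copy ωB97M-V with def2-TZVPD. How do the barriers rank? Gas-phase electronic energy is meant, counted from the first minimum. I read a climb of 4.5 kcal/mol to the saddle point for case A. Each barrier comes from one starting conformer only. The end of case A lies at 0.0 kcal/mol against the start, which counts as level. Moving on, I find an 11.4 kcal/mol barrier for case B. The second minimum of case B sits 1.4 kcal/mol above the first. The last drawing gives me a climb of 34.2 kcal/mol to the saddle point for case C. The end of case C lies at 0.1 kcal/mol against the start, which counts as level. These molecules differ in more than the groups next to the axis. I add a limit on the paths. Each molecule has a single computed saddle point here, and others may exist. Now I line the cases up. The barriers rise in the order case A, case B, case C.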